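In `COC(OC)[C:2]#[CH:4].C[S:1][OH:7]>>COC(OC)/[CH:2]=[CH:4]/[S@@:1](C)=[O:7]` the bonds to make are C2-H7 and C4-S1, and the bond to break is O7-H7. As drawn, from left to right, this step is a syn addition of a sulfenic acid to an alkyne over five centres, giving the vinyl sulfoxide. Partner A is `[CH:4]#[C:2]C(OC)OC`, which bears C2 and C4, and partner B is `C[S:1][OH:7]`, which bears S1, O7 and H7.

C4 is the terminal alkyne carbon and carries one hydrogen; C2 carries the carbon with the two methoxy groups. In partner B, S1 holds a methyl group and O7, and H7 is bonded to O7. C2-C4 is a triple bond in partner A and a double bond in the product, and S1-O7 is a single bond in partner B and is drawn as a double bond in the product. Does H7 reach C2 while S1 stays distant from C4, does S1 bind C4 while H7 stays on O7, or do all three bonds change in one movement?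

What does the saddle point look like? The optimised structure has C2-H7 at 1.49 Å and C4-S1 at 2.31 Å and O7-H7 at 1.14 Å at the transition state. For comparison, the ends of the path give O7-H7 measuring 0.98 Å at the reactant end of the path, then C2-H7 measuring 1.10 Å at the product end of the path and C4-S1 measuring 1.81 Å.

By bond order is meant the Wiberg bond order in the IAO basis, by charge the IAO charge, at B3LYP-D3(BJ)/def2-SVP. On that scale, how far has each bond come? C2-H7 has covered 35% of the way to its product bond order at the transition state, and C4-S1 has covered 49% of the way to its product bond order. O7-H7 has covered 30% of the way to its product bond order. C2-H7 and O7-H7 are about equally far along at the transition state, and at the transition state, O7-H7 is less advanced than C4-S1.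

Where between reactant and product does the saddle point lie? On average the three forming and breaking bonds stand at 38% of their change in bond order at the transition state, and the transition state is early. Is there an intermediate on the way? The path has a single stage.

Which partner gives electrons? Partner B has given up 0.22 e of charge at the transition state, and partner A has taken up 0.22 e of charge at the transition state. On S1 the calculation has 0.32 e on S1 at the reactant end of the path and 0.65 e on S1 at the transition state.

How high is the climb? Unless something else is named, an energy here is a free energy (harmonic, 1 atm) at ωB97X-D/def2-TZVP on geometries from B3LYP-D3(BJ)/def2-SVP in the gas phase and a barrier is counted from the separated molecules. The calculation gives a barrier of 23.1 kcal/mol in free energy (harmonic, 1 atm) above the separated molecules at ωB97X-D/def2-TZVP//B3LYP-D3(BJ)/def2-SVP in the gas phase.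

What does it cost, in electronic energy, to bend each partner into shape? The 18.1 kcal/mol of electronic energy to distort partner A, the 16.0 kcal/mol of electronic energy to distort partner B and the electronic interaction energy of -27.4 kcal/mol between them add up to the barrier of 6.7 kcal/mol in electronic energy above the separated molecules at B3LYP-D3(BJ)/def2-SVP in the gas phase.

Where does the step end? The step closes with a reaction energy that comes to -20.4 kcal/mol in free energy (harmonic, 1 atm) between the separate, relaxed molecules of the two sides at ωB97X-D/def2-TZVP//B3LYP-D3(BJ)/def2-SVP in the gas phase.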